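`C[Si:6](C)(C)[O:2]/[CH:1]=[CH:3]\[C:8](c1ccncc1)=[O:7]`

Two bonds are at stake on our board, O7-Si6 and O2-Si6, in this reaction: `C[Si:6](C)(C)[O:2]/[CH:1]=[CH:3]\[C:8](c1ccncc1)=[O:7]>>C[Si:6](C)(C)[O:7]/[C:8](c1ccncc1)=[CH:3]\[CH:1]=[O:2]`. O7-Si6 forms and O2-Si6 breaks. As drawn, from left to right, this step is a 1,5-shift of a silyl group between the two oxygens of a silyl enol ether of a 1,3-dicarbonyl compound.

Let us read the skeleton from the drawing. Silicon carries three methyl groups and starts on O2. C1 bears O2, C3 links C1 and C8, and C8 bears O7 and a pyridine ring. In the product, with silicon on O7, the drawn structures ask for more: C1-O2 rises to a double bond, O7-C8 drops to a single bond, C8-C3 rises to a double bond, and C3-C1 drops to a single bond.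

Several questions stay open for us. How high is the saddle point between these two structures? From which zero do we count it? How far do the level of theory and the surrounding medium move that number? And where does the step end in energy?

Unless something else is named, an energy here is an electronic energy at ωB97M-V/def2-TZVP on geometries from B3LYP-D3(BJ)/def2-SVP in the gas phase, and a barrier is counted from the reactant at its lowest located minimum. The calculation gives this step a barrier of 10.8 kcal/mol in electronic energy above the reactant at its lowest located minimum at ωB97M-V/def2-TZVP//B3LYP-D3(BJ)/def2-SVP in the gas phase.

Now the zero. The minimum at the reactant end of the path is a starting point of its own, and we mark it on the board. Counted from there, we write down a barrier of 10.8 kcal/mol in electronic energy above the minimum at the reactant end of the path at ωB97M-V/def2-TZVP//B3LYP-D3(BJ)/def2-SVP in the gas phase.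

Next we hold the geometries fixed and change the level of theory. Keeping the structures of the saddle point and of the minima on both sides as B3LYP-D3(BJ)/def2-SVP gave them, the barrier in electronic energy above the reactant at its lowest located minimum in the gas phase is 11.1 kcal/mol at B3LYP-D3(BJ)/def2-SVP, 12.0 kcal/mol at B3LYP-D3(BJ)/def2-TZVP, 10.5 kcal/mol at M06-2X/6-31G(d) and 10.8 kcal/mol at ωB97M-V/def2-TZVP. We now take the shifts one line at a time. On the first line, set against B3LYP-D3(BJ)/def2-SVP, B3LYP-D3(BJ)/def2-TZVP//B3LYP-D3(BJ)/def2-SVP moves the barrier, counted from the reactant at its lowest located minimum, by 0.9 kcal/mol, which counts as about the same, both in electronic energy in the gas phase. On the next line, set against B3LYP-D3(BJ)/def2-SVP, M06-2X/6-31G(d)//B3LYP-D3(BJ)/def2-SVP moves the barrier, counted from the reactant at its lowest located minimum, by 0.6 kcal/mol, which counts as about the same, both in electronic energy in the gas phase.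

Last, we give the molecule surroundings and ask how far the barrier moves. We begin with one solvent and two models. Going from the gas phase to a conductor-like polarizable continuum model of acetonitrile at B3LYP-D3(BJ)/def2-SVP, in electronic energy, moves the barrier, counted from the reactant at its lowest located minimum, by 0.1 kcal/mol, which counts as about the same. With the second model, going from the gas phase to the SMD (solvation model based on density) continuum model of acetonitrile at B3LYP-D3(BJ)/def2-SVP, in electronic energy, moves the barrier, counted from the reactant at its lowest located minimum, by 0.4 kcal/mol, which counts as about the same. Turning to the other solvent on our board, going from the gas phase to a conductor-like polarizable continuum model of toluene at B3LYP-D3(BJ)/def2-SVP, in electronic energy, moves the barrier, counted from the reactant at its lowest located minimum, by 0.1 kcal/mol, which counts as about the same. With its second model, going from the gas phase to the SMD (solvation model based on density) continuum model of toluene at B3LYP-D3(BJ)/def2-SVP, in electronic energy, moves the barrier, counted from the reactant at its lowest located minimum, by 0.2 kcal/mol, which counts as about the same.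

That leaves the end of the path. The step has a reaction energy of 0.2 kcal/mol in electronic energy between the minima at the two ends of the path at B3LYP-D3(BJ)/def2-SVP in the gas phase. The step shows a reaction energy of 0.2 kcal/mol in electronic energy between the minima at the two ends of the path at ωB97M-V/def2-TZVP//B3LYP-D3(BJ)/def2-SVP in the gas phase.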